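I start at the reactant end, with the two molecules as drawn and every bond still in its place: `CC(=O)c1ccncc1` and `C#CCBr`. The step itself, with labels on the reacting atoms, is `CC(=O)c1cc[n:3]cc1.C#C[CH2:4][Br:6]>>C#C[CH2:4][n+:3]1ccc(C(C)=O)cc1.[Br-:6]`. The step drawn here, read from left to right, is a Menshutkin-type alkylation of an azine or azole at nitrogen by an alkyl halide.

Now to the drawing. The ring partner has a six-membered ring made of five carbons and one nitrogen. An acetyl group hangs on the ring carbon opposite that nitrogen. That nitrogen is N3: it has two ring neighbours, carries a formal charge of zero, and has nothing else attached as drawn. The other partner is a chain of three carbons. At one end stands a carbon-carbon triple bond, and at the other stands a methylene end, C4, which carries the bromine, Br6. Besides Br6, C4 has two hydrogens and the neighbouring triple-bonded carbon around it.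

Now compare the two sides of the arrow. On the right, N3 is bonded to C4 and bears a formal plus charge, and Br6 stands alone as bromide with a formal minus charge. The acetyl group and the triple bond appear on the right just as they do on the left. So two bonds are in play: N3-C4 forms and C4-Br6 breaks. The path runs in one stage.

Two conventions come before the numbers. Unless something else is named, an energy here is an electronic energy at B3LYP-D3(BJ)/ma-def2-SVP (with p functions on hydrogen) in a conductor-like polarizable continuum model of acetonitrile and a barrier is counted from the complex of the two partners; the geometries were optimised in that medium too. Charges are IAO charges and bond orders are Wiberg bond orders in the IAO basis.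

The atoms to watch on the way up are N3, C4 and Br6. Once 25% of the stretch of the path in which the bonds change lies behind, the electronic energy at B3LYP-D3(BJ)/ma-def2-SVP (with p functions on hydrogen) in a conductor-like polarizable continuum model of acetonitrile has come to 8.6 kcal/mol above the complex of the two partners; N3-C4 measures 2.41 Å (bond order 0.13), C4-Br6 measures 2.33 Å (0.66).

Where on the path does the transition state lie? The transition state is reached at 43% of the stretch of the path in which the bonds change. How far has the bonding changed there, taken over both bonds? At the transition state the two forming and breaking bonds stand, on average, at 41% of their change in bond order; under 40% counts as early and over 60% as late, so it is central; the per cent of the stretch measures something else, the place on the way. How high is the barrier to that point? The calculation gives a 10.9 kcal/mol barrier in electronic energy above the complex of the two partners at B3LYP-D3(BJ)/ma-def2-SVP (with p functions on hydrogen) in a conductor-like polarizable continuum model of acetonitrile. Beside that stands an 18.2 kcal/mol barrier in electronic energy above the complex of the two partners at ωB97M-V/def2-TZVP//B3LYP-D3(BJ)/ma-def2-SVP (with p functions on hydrogen) in a conductor-like polarizable continuum model of acetonitrile.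

Then look again at N3-C4 and C4-Br6, on the far side of the transition state. Once 51% of the stretch of the path in which the bonds change lies behind, the electronic energy at B3LYP-D3(BJ)/ma-def2-SVP (with p functions on hydrogen) in a conductor-like polarizable continuum model of acetonitrile has come to 10.4 kcal/mol above the complex of the two partners; N3-C4 measures 2.14 Å (bond order 0.36), C4-Br6 measures 2.59 Å (0.36).

At 51% of that stretch the path is not yet at its end: the energy there lies 31.1 kcal/mol above the minimum at the product end of the path. The step carries a reaction energy of -20.7 kcal/mol in electronic energy between the minima at the two ends of the path at B3LYP-D3(BJ)/ma-def2-SVP (with p functions on hydrogen) in a conductor-like polarizable continuum model of acetonitrile.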